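Which groups sit on the reacting atoms? In `Fc1c(F)c(F)c(C[C:5]#[CH:3])c(F)c1F` the alkyne carbon C3 bears a hydrogen, and C5 bears a methylene that carries a benzene ring with five fluorine atoms. In `[CH2:9]=[N+:1]=[N-:8]` the end carbon C9 has two hydrogens, the end nitrogen N8 has none, and N1 stands between them.

The reaction as drawn: `[CH2:9]=[N+:1]=[N-:8].Fc1c(F)c(F)c(C[C:5]#[CH:3])c(F)c1F>>Fc1c(F)c(F)c(C[C:5]2=[CH:3][N:8]=[N:1][CH2:9]2)c(F)c1F`. Two bonds form, C9-C5 and N8-C3, while C9-N1 drops to a single bond and C3-C5 drops to a double bond. A ring of five atoms closes. The step drawn here, read from left to right, is a 1,3-dipolar cycloaddition of a diazo compound to an alkyne.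

What would one guess from the drawing alone? The forecaster reasoned that the fluorinated ring would pull on the triple bond only weakly through the saturated carbon. It expected that pull to shave a little off the barrier. The forecaster argued that the dipole would have to bend and the alkyne would have to distort out of linearity, and it expected the barrier to come from that cost. The forecaster reasoned that trading pi bonding for two new sigma bonds would be strongly exothermic.

A sceptic wants the terms fixed before any number: the setting, unless another is named: electronic energy, ωB97M-V/def2-TZVP//B3LYP-D3(BJ)/def2-SVP, the gas phase, with a barrier measured from the separated molecules. The calculation finds a barrier of 16.6 kcal/mol in electronic energy above the separated molecules at ωB97M-V/def2-TZVP//B3LYP-D3(BJ)/def2-SVP in the gas phase. The blind forecast of 20.0 kcal/mol for the barrier in electronic energy above the separated molecules at ωB97M-V/def2-TZVP//B3LYP-D3(BJ)/def2-SVP in the gas phase turned out 3.4 kcal/mol too high.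

But is the bare electronic energy the quantity to quote? What do the vibrations of the nuclei do to it? Zero-point energy brings a barrier of 18.0 kcal/mol in electronic energy with zero-point energy above the separated molecules at ωB97M-V/def2-TZVP//B3LYP-D3(BJ)/def2-SVP in the gas phase. Enthalpy comes next, with a barrier of 17.3 kcal/mol in enthalpy above the separated molecules at ωB97M-V/def2-TZVP//B3LYP-D3(BJ)/def2-SVP in the gas phase.

The free energy of activation is the Gibbs energy of the saddle point minus that of the starting molecules, at a stated temperature and standard state. The harmonic treatment yields a barrier of 29.0 kcal/mol in free energy (harmonic, 1 atm) above the separated molecules at ωB97M-V/def2-TZVP//B3LYP-D3(BJ)/def2-SVP in the gas phase. And the low modes? Handled after Grimme, they yield a barrier of 29.8 kcal/mol in free energy (low modes after Grimme, 1 atm) above the separated molecules at ωB97M-V/def2-TZVP//B3LYP-D3(BJ)/def2-SVP in the gas phase. Does the standard state matter? The harmonic count then gives a barrier of 27.1 kcal/mol in free energy (harmonic, 1 M) above the separated molecules at ωB97M-V/def2-TZVP//B3LYP-D3(BJ)/def2-SVP in the gas phase. The Grimme count on that same state gives a barrier of 27.9 kcal/mol in free energy (low modes after Grimme, 1 M) above the separated molecules at ωB97M-V/def2-TZVP//B3LYP-D3(BJ)/def2-SVP in the gas phase.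

Must the count start from molecules far apart? A second zero is the complex that the two partners form at the reactant end of the path. From there the climb comes out as a barrier of 19.3 kcal/mol in electronic energy above the complex of the two partners at ωB97M-V/def2-TZVP//B3LYP-D3(BJ)/def2-SVP in the gas phase. The same start carries a barrier of 22.4 kcal/mol in free energy (harmonic, 1 atm) above the complex of the two partners at ωB97M-V/def2-TZVP//B3LYP-D3(BJ)/def2-SVP in the gas phase. With the Grimme treatment it carries a barrier of 21.5 kcal/mol in free energy (low modes after Grimme, 1 atm) above the complex of the two partners at ωB97M-V/def2-TZVP//B3LYP-D3(BJ)/def2-SVP in the gas phase.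

How far apart do the two zeros lie? Counted from the complex of the two partners the barrier in electronic energy at B3LYP-D3(BJ)/def2-SVP in the gas phase is 4.6 kcal/mol higher than counted from the separated molecules. Keep basis-set superposition in mind: with a double-zeta basis, partners that sit close use each other's basis functions, so the complex and the saddle point both come out a few kcal/mol too low relative to the separated molecules.

Where does the step lead? The step delivers a reaction energy that comes to -57.3 kcal/mol in electronic energy between the separate, relaxed molecules of the two sides at ωB97M-V/def2-TZVP//B3LYP-D3(BJ)/def2-SVP in the gas phase. The blind forecast of -46.0 kcal/mol for the reaction energy in electronic energy between the separate, relaxed molecules of the two sides at ωB97M-V/def2-TZVP//B3LYP-D3(BJ)/def2-SVP in the gas phase turned out 11.3 kcal/mol too high. The path has a reaction energy that comes to -54.5 kcal/mol in electronic energy between the minima at the two ends of the path at ωB97M-V/def2-TZVP//B3LYP-D3(BJ)/def2-SVP in the gas phase. The same path also has a reaction energy that comes to -50.7 kcal/mol in electronic energy between the minima at the two ends of the path at B3LYP-D3(BJ)/def2-SVP in the gas phase.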